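`C/[N:8]=[CH:6]/[C:3]([N+](=O)[O-])=[CH:1]\[O:9][C:5](C)=O>>C[N:8](/[CH:6]=[C:3](/[N+](=O)[O-])[CH:1]=[O:9])[C:5](C)=O`

`C/[N:8]=[CH:6]/[C:3](C(F)(F)F)=[CH:1]\[O:9][C:5](C)=O>>C[N:8](/[CH:6]=[C:3](/C(F)(F)F)[CH:1]=[O:9])[C:5](C)=O`

Each of the two reactions drawn here, read from left to right, is a 1,5-shift of an acyl group from oxygen to nitrogen.

Both reactions share one frame: a chain of five atoms, N8, C6, C3, C1 and O9, with a methyl group on N8, a hydrogen on each of C6 and C1, and an acetyl group on O9 whose carbonyl carbon is C5. In each reactant, N8 and C6 are joined by the double bond of an imine, and C3 and C1 by the carbon-carbon double bond of an enol ester. In the nitro member and the trifluoromethyl member alike, the new bond N8-C5 forms and O9-C5 breaks, and the acetyl group passes from one end of the chain to the other. Along the chain, N8-C6 drops to a single bond, C6-C3 rises to a double bond, C3-C1 drops to a single bond and C1-O9 rises to a double bond. The one group that is changed stands on C3, the middle atom of the chain: a nitro group, bonded through its nitrogen, in the nitro member, and a trifluoromethyl group, bonded through its carbon, in the trifluoromethyl member. C3 takes part in neither N8-C5 nor O9-C5; C6 lies between it and N8, and C1 between it and O9. Each product is an amide with methyl and acetyl on N8, and its C6-C3 double bond bears on C3 an aldehyde group, made up of C1 and O9, beside the changed group.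

Which barrier is the lower is said only for gaps over 1.0 kcal/mol; either member's barrier starts from the reactant at its lowest located minimum; the kind of energy and the medium stay the same throughout: electronic energy, in the gas phase; the energies at both levels rest on the geometries optimised at B3LYP-D3(BJ)/def2-SVP. At B3LYP-D3(BJ)/def2-SVP the calculation gives 5.0 kcal/mol for the nitro member and 8.0 kcal/mol for the trifluoromethyl member; between the two lies a gap of 3.0 kcal/mol, the nitro member being the lower. The nitro member's barrier stands at 5.3 kcal/mol and the trifluoromethyl member's at 9.5 kcal/mol at B3LYP-D3(BJ)/def2-TZVP; the nitro member's is the lower by 4.2 kcal/mol. Set against B3LYP-D3(BJ)/def2-SVP, B3LYP-D3(BJ)/def2-TZVP moves the nitro member's barrier by +0.3 kcal/mol and the trifluoromethyl member's by +1.5 kcal/mol; the gap between the two, counted as the trifluoromethyl member's barrier less the nitro member's, changes from +3.0 kcal/mol to +4.2 kcal/mol, by 1.2 kcal/mol. Over 151 counted pairs, made of 137 reactions of this class, a single barrier moves by a median of 2.2 kcal/mol, the gap of a pair by a median of 0.5 kcal/mol, signs left aside; eight of ten gaps stay within 1.2 kcal/mol; the order that is called at B3LYP-D3(BJ)/def2-SVP, in 92 pairs, stands at B3LYP-D3(BJ)/def2-TZVP in 85, is turned round in none and is too close to call in 7; the class's count takes in this pair too. When a further pair of the class is taken up, carry the gap over from B3LYP-D3(BJ)/def2-SVP to B3LYP-D3(BJ)/def2-TZVP unchanged and allow 1.2 kcal/mol, which covers eight cases of ten; a barrier by itself moves by 2.2 kcal/mol in the median, at least twice as far as a gap (0.5 kcal/mol); how true either level is lies outside these numbers. For this pair the gap's move is 1.2 kcal/mol: within the 1.2 kcal/mol that covers eight cases of ten; the order of the two holds, with the nitro member the lower at B3LYP-D3(BJ)/def2-SVP as at B3LYP-D3(BJ)/def2-TZVP.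

How often such an estimate holds was counted on some computed cases of the class; for further cases it may hold less often.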